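`COC(=O)[CH:5]=[N+:3]=[N-:7].COC(=O)C[C:8]#[C:9]C`

The question is what the group on C8 of the alkyne does to the barrier when the diazo ester `COC(=O)C=[N+]=[N-]` adds across the triple bond, and which other quantities differ from member to member.

Begin with the reacting atoms as drawn in `COC(=O)[CH:5]=[N+:3]=[N-:7]`. C5 carries one hydrogen and the ester group and is bonded to N3, and N3 is bonded to the terminal atom N7. N3 bears the formal positive charge and N7 the formal negative charge. On the other partner, the triple bond joins C8 and C9. C9 carries a methyl group in all four members, and C8 carries the group that varies. For the (methoxycarbonyl)methyl member the whole change is drawn as `COC(=O)[CH:5]=[N+:3]=[N-:7].COC(=O)C[C:8]#[C:9]C>>COC(=O)C[C:8]1=[C:9](C)[C@@H:5](C(=O)OC)[N:3]=[N:7]1`. Two bonds form, C5-C9 and N7-C8, and the reacting atoms make up a ring of five atoms at the transition state. C5-N3 drops to a single bond. In the product `COC(=O)C[C:8]1=[C:9](C)[C@@H:5](C(=O)OC)[N:3]=[N:7]1`, C9-C8 is drawn as a double bond, and C5 stands in the ring with its ester group and its hydrogen.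

The four alkynes differ only at C8, the atom that takes up N7. In `C[C:9]#[C:8]CC(=O)OC` and `C[C:9]#[C:8]CCC` a methylene carbon joins the group to C8: the (methoxycarbonyl)methyl member has an ester group at the far side of that carbon, and the propyl member has a plain chain. In the isopropyl member `C[C:9]#[C:8]C(C)C` the carbon on C8 carries two methyl groups and one hydrogen. These three groups are attached through a saturated carbon. In the 2-pyridyl member `C[C:9]#[C:8]c1ccccn1`, C8 is bonded to a ring carbon next to the ring nitrogen.

The forecaster reasoned that the barrier would respond to the electron demand at the alkyne and to the room left around C8. The forecaster reasoned that the 2-pyridyl group alone would conjugate with the triple bond and would make C9 the electrophilic carbon where C5 would attack. It expected that this member would have the lowest barrier. The forecaster judged that the (methoxycarbonyl)methyl group would exert a weak inductive pull on the alkyne and that this pull would place its member second. The propyl member was expected to serve as the plain alkyl baseline in third place. The forecaster argued that isopropyl would be the strongest donor of the set and that its branched carbon would stand in the way of N7, which would give this member the highest barrier.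

Now the energies. What follows is electronic energy at ωB97M-V/def2-TZVP on geometries from B3LYP-D3(BJ)/def2-SVP in the gas phase, with each barrier counted from the separated molecules, wherever nothing else is named. The blind forecast that the barriers would rise in the order the 2-pyridyl member, the (methoxycarbonyl)methyl member, the propyl member and the isopropyl member stays open: the calculation does not settle it: in rising order of the barrier in electronic energy above the separated molecules at ωB97M-V/def2-TZVP//B3LYP-D3(BJ)/def2-SVP in the gas phase: the 2-pyridyl member, 20.4 kcal/mol, and the isopropyl member, 20.9 kcal/mol, and the (methoxycarbonyl)methyl member, 21.0 kcal/mol, and the propyl member, 21.1 kcal/mol, about the same. The series covers a range of 0.7 kcal/mol between the lowest and the highest value of the barrier in electronic energy above the separated molecules at ωB97M-V/def2-TZVP//B3LYP-D3(BJ)/def2-SVP in the gas phase in the series. Alongside it stands a range of 0.9 kcal/mol between the lowest and the highest value of the barrier in electronic energy above the separated molecules at B3LYP-D3(BJ)/def2-SVP in the gas phase in the series.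

Does the reaction energy differ between the members? The calculation gives a reaction energy for the 2-pyridyl member of -50.8 kcal/mol in electronic energy between the separate, relaxed molecules of the two sides at ωB97M-V/def2-TZVP//B3LYP-D3(BJ)/def2-SVP in the gas phase. Then comes a reaction energy for the (methoxycarbonyl)methyl member of -49.8 kcal/mol in electronic energy between the separate, relaxed molecules of the two sides at ωB97M-V/def2-TZVP//B3LYP-D3(BJ)/def2-SVP in the gas phase. Next stands a reaction energy for the propyl member of -48.8 kcal/mol in electronic energy between the separate, relaxed molecules of the two sides at ωB97M-V/def2-TZVP//B3LYP-D3(BJ)/def2-SVP in the gas phase. The fourth value is a reaction energy for the isopropyl member of -48.7 kcal/mol in electronic energy between the separate, relaxed molecules of the two sides at ωB97M-V/def2-TZVP//B3LYP-D3(BJ)/def2-SVP in the gas phase.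

How long are the new bonds at the saddle point? In rising order of the length of C5-C9 at the transition state: the 2-pyridyl member, 2.18 Å; the (methoxycarbonyl)methyl member, 2.27 Å, and the propyl member, 2.27 Å, and the isopropyl member, 2.29 Å, about the same. The optimised structures give N7-C8 measuring 2.18 Å at the transition state of the (methoxycarbonyl)methyl member and N7-C8 measuring 2.20 Å at the transition state of the isopropyl member. The remaining two members show N7-C8 measuring 2.22 Å at the transition state of the propyl member and N7-C8 measuring 2.31 Å at the transition state of the 2-pyridyl member.

How far has each new bond come? The bond orders are of Wiberg's kind, in the IAO basis, at B3LYP-D3(BJ)/def2-SVP. C5-C9 has covered 34% of the way to its product bond order at the transition state of the 2-pyridyl member, and N7-C8 has covered 23% of the way to its product bond order. C5-C9 has covered 30% of the way to its product bond order at the transition state of the (methoxycarbonyl)methyl member, and N7-C8 has covered 29% of the way to its product bond order. C5-C9 has covered 29% of the way to its product bond order at the transition state of the propyl member, and N7-C8 has covered 28% of the way to its product bond order. C5-C9 has covered 29% of the way to its product bond order at the transition state of the isopropyl member, and N7-C8 has covered 28% of the way to its product bond order. In the computed bond orders, at the transition state of the isopropyl member, C5-C9 and N7-C8 are about equally far along. Over the series, the transition state is early in all four members.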